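`C[C:9]#[N+:1][S-:8].COC(=O)O[CH:4]=[C:7](C)C>>COC(=O)O[C@@H:4]1[S:8][N:1]=[C:9](C)[C:7]1(C)C`

`[CH:9]#[N+:1][S-:8].COC(=O)O[CH:4]=[C:7](C)C>>COC(=O)O[C@H:4]1[S:8][N:1]=[CH:9][C:7]1(C)C`

The two reactions drawn here belong to one class: read from left to right, each is a 1,3-dipolar cycloaddition of a nitrile sulfide to an alkene.

The single change between the two structures is the group on C9 of the nitrile sulfide: the methyl member carries a methyl group there, the hydrogen member a hydrogen atom. The alkene partner is one and the same molecule in both reactions, an enol carbonate. Its C4 bears one hydrogen and the oxygen of the methyl carbonate group, and its C7 bears two methyl groups. In the nitrile sulfide, C9 is triply bonded to N1, which carries the formal positive charge, and N1 is bonded to S8, which carries the formal negative charge. Two new bonds form in each reaction: C9-C7 forms and S8-C4 forms. C7-C4 drops to a single bond, and C9-N1 is drawn as a double bond in the product. The varied group stands directly on C9, an atom of the new C9-C7 bond. Each product contains a five-membered ring of three carbons, one nitrogen and one sulfur. In that ring S8 remains bonded to N1, C4 retains the carbonate oxygen, C7 retains its two methyl groups, and C9 retains the varied group.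

The geometries come from B3LYP-D3(BJ)/def2-SVP for both kinds of energy, the harmonic frequencies from the same level; both members' barriers are counted from the separated molecules; which barrier is the lower is said only for gaps over 1.0 kcal/mol; the barriers are given at B3LYP-D3(BJ)/def2-SVP, in the gas phase, all of them; the free energies are for 298.15 K, each molecule taken as an ideal gas at 1 atm; the free energy, unlike the electronic energy, counts that two separate molecules give up free motion to reach one saddle point. In electronic energy one finds a barrier of 8.2 kcal/mol for the methyl member and of 6.2 kcal/mol for the hydrogen member; the hydrogen member's is the lower by 2.0 kcal/mol. In free energy, the methyl member has a barrier of 21.7 kcal/mol and the hydrogen member one of 18.9 kcal/mol: the hydrogen member has the lower barrier, by 2.8 kcal/mol. Going from electronic energy to free energy, the barrier of the methyl member moves by +13.5 kcal/mol, that of the hydrogen member by +12.7 kcal/mol; taken as the hydrogen member's barrier less the methyl member's, the gap is -2.0 kcal/mol in electronic energy and -2.8 kcal/mol in free energy, a move of 0.8 kcal/mol. Taking the counted pairs of the class together, 522 pairs of 364 reactions, the same change of the kind of energy moves a barrier by 13.0 kcal/mol in the median and a pair's gap by 0.5 kcal/mol, sizes without sign; eight of ten gaps move by 1.0 kcal/mol or less; counted over the 284 pairs whose gap is called in electronic energy: the same order in free energy in 229, the other order in 1, too close to call in 54; the count takes in this pair too. Should a further pair of this class come up, the gap in free energy is usually found within 1.0 kcal/mol of the gap in electronic energy; a single barrier is another matter: its median move, 13.0 kcal/mol, is at least twice the gap's, 0.5 kcal/mol; the 1.0 kcal/mol comes from the spread of the gaps' moves and says nothing of the error of the harmonic treatment. Here the gap moves by 0.8 kcal/mol, which is within the allowance of 1.0 kcal/mol; and the order stands: the lower barrier is the hydrogen member's in electronic energy and in free energy.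

How often such an estimate holds was counted on some computed cases of the class; for further cases it may hold less often.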